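Bonds to make and break, by atom label, all read off this drawing: `C[C:3](=[O:4])[CH:7]=[C:6]=[O:9].C/[N:10]=[CH:8]/c1ccc(F)cc1>>C[C:3]1=[CH:7][C:6](=[O:9])[N:10](C)[C@@H:8](c2ccc(F)cc2)[O:4]1`. As drawn, from left to right, this step is a [4+2] cycloaddition of an alpha-oxoketene with an imine to a 2,3-dihydro-1,3-oxazin-4-one.

O4-C8 forms and C6-N10 forms: two new bonds on the product side. No atom pair loses its link outright; what is gone is drawn double-bond character. C3-O4 drops to a single bond, C7-C6 drops to a single bond, and C8-N10 drops to a single bond, while C3-C7 rises to a double bond.

Left side, first molecule: `C[C:3](=[O:4])[CH:7]=[C:6]=[O:9]`. C3 is a ketone carbon with a methyl group and O4 on it. C7 carries one hydrogen and links C3 to C6, and C6 is the ketene carbon, double-bonded to C7 and to O9.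

Left side, second molecule: `C/[N:10]=[CH:8]/c1ccc(F)cc1`. N10 carries a methyl group. C8 carries one hydrogen and a fluorophenyl ring, with the fluorine para to C8. As drawn, the methyl group and the aryl ring stand on opposite sides of the C8-N10 double bond.

Right side, one molecule: `C[C:3]1=[CH:7][C:6](=[O:9])[N:10](C)[C@@H:8](c2ccc(F)cc2)[O:4]1`. Its six-membered ring runs O4, C3, C7, C6, N10, C8, with the two heteroatoms O4 and N10 both bonded to C8. N10 now bears three carbons: the methyl carbon, C6 and C8. With O9 on C6, that makes an amide carbonyl. O4 now bridges C3 and C8. C8 has four different substituents, O4, N10, hydrogen and the aryl ring, and the drawing gives it one configuration.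

All energies are electronic energies in the gas phase; the geometries come from B3LYP-D3(BJ)/def2-SVP and stay the same at both levels; reaction energies are differences between the separate, relaxed molecules of the two sides. This step's reaction energy is -37.9 kcal/mol at B3LYP-D3(BJ)/def2-SVP and -35.6 kcal/mol at ωB97M-V/def2-TZVP: a shift of +2.3 kcal/mol. Within the class, over 40 counted steps, the shift has a median of +5.5 kcal/mol, eight of ten from +2.3 kcal/mol to +6.3 kcal/mol; this step, one of those counted, lies at the lower end of that span. With a further step of this class in hand, the reaction energy at ωB97M-V/def2-TZVP is estimated as the one at B3LYP-D3(BJ)/def2-SVP plus 5.5 kcal/mol, with a margin of 3.2 kcal/mol, as far as that span reaches from the median; the margin is on the shift between the two levels alone, not on how accurate either level is. For this step the rule yields -37.9 kcal/mol plus 5.5 kcal/mol, that is -32.4 kcal/mol; the value computed at ωB97M-V/def2-TZVP is -35.6 kcal/mol, 3.2 kcal/mol away, inside the margin.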